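The bonds at issue can be read from the reaction as drawn, `C[C:10](C)=[CH:7]Br.Fc1ccc([C:6](=[O:1])[O:8][OH:2])cc1>>C[C:10]1(C)[C@@H:7](Br)[O:2]1.Fc1ccc([C:6]([OH:1])=[O:8])cc1`: C10-O2, C7-O2 and H2-O1 form, while O2-H2 and O2-O8 break. As drawn, from left to right, this step is an epoxidation of an alkene by a peracid (the Prilezhaev reaction). In the peracid `[O:1]=[C:6]([O:8][OH:2])c1ccc(F)cc1`, O2 is bonded to H2 and O8; in `C[C:10]1(C)[O:2][C@@H:7]1Br` it is bonded to C10 and C7, in a three-membered ring that carries the bromine on C7 and two methyl groups on C10. H2 passes to O1, the carbonyl oxygen of the peracid, and the acid `[O:8]=[C:6]([OH:1])c1ccc(F)cc1` remains. Within that group C6-O1 drops to a single bond and O8-C6 rises to a double bond, while in the former alkene C10-C7 drops to a single bond.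

The saddle point and the minima on both sides were optimised at B3LYP-D3(BJ)/def2-SVP in gas phase, and every other level in this account is a single point on those geometries. Which of these bonds has changed how far at the saddle point is a question left open here; the subject is the energy of that structure, level by level. How high does the saddle point stand, and what happens to that number at each other level? What energy separates the molecules of the two sides? The discussion concerns this one saddle point and passes no judgement among the levels. For the energies below, the level here is B3LYP-D3(BJ)/def2-SVP in the gas phase and the kind of energy electronic energy, save where another is named; a barrier is measured from the separated molecules.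

Take the shifts ahead of the barriers themselves, beginning with a level that leaves out the dispersion term and changes the basis set: with B3LYP-D3(BJ)/def2-SVP as the reference, B3LYP/6-31G(d)//B3LYP-D3(BJ)/def2-SVP gives a barrier, counted from the separated molecules, that is 4.2 kcal/mol higher, in electronic energy in the gas phase. The next case keeps the basis set and concerns the dispersion term alone, and here at B3LYP-D3(BJ)/def2-SVP, in electronic energy, the D3(BJ) dispersion term lowers the barrier, counted from the separated molecules, by 5.0 kcal/mol. Keeping the dispersion term and turning to the other basis set, with B3LYP-D3(BJ)/def2-SVP as the reference, B3LYP-D3(BJ)/def2-TZVP//B3LYP-D3(BJ)/def2-SVP gives a barrier, counted from the separated molecules, that is 1.8 kcal/mol higher, in electronic energy in the gas phase. The two remaining levels each change the functional and the basis set at once. For the first of these, with B3LYP-D3(BJ)/def2-SVP as the reference, M06-2X/6-31G(d)//B3LYP-D3(BJ)/def2-SVP gives a barrier, counted from the separated molecules, that is 13.7 kcal/mol higher, in electronic energy in the gas phase. For the second, with B3LYP-D3(BJ)/def2-SVP as the reference, ωB97X-D/def2-TZVP//B3LYP-D3(BJ)/def2-SVP gives a barrier, counted from the separated molecules, that is 11.6 kcal/mol higher, in electronic energy in the gas phase.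

What, then, are the barriers themselves? In the same order of levels, on the geometries optimised at B3LYP-D3(BJ)/def2-SVP, the saddle point's and those of the minima on both sides, the barrier in electronic energy above the separated molecules in the gas phase comes to 11.6 kcal/mol at B3LYP-D3(BJ)/def2-SVP, 15.8 kcal/mol at B3LYP/6-31G(d), 16.6 kcal/mol at B3LYP/def2-SVP, 13.4 kcal/mol at B3LYP-D3(BJ)/def2-TZVP, 25.3 kcal/mol at M06-2X/6-31G(d) and 23.2 kcal/mol at ωB97X-D/def2-TZVP.

Now the reaction energies. The series opens with a reaction energy of -51.2 kcal/mol between the separate, relaxed molecules of the two sides, in electronic energy at B3LYP-D3(BJ)/def2-SVP in the gas phase. Next stands a reaction energy of -49.4 kcal/mol between the separate, relaxed molecules of the two sides, in electronic energy at B3LYP/6-31G(d)//B3LYP-D3(BJ)/def2-SVP in the gas phase. Then comes a reaction energy of -51.2 kcal/mol between the separate, relaxed molecules of the two sides, in electronic energy at B3LYP/def2-SVP//B3LYP-D3(BJ)/def2-SVP in the gas phase. The calculation then has a reaction energy of -48.6 kcal/mol between the separate, relaxed molecules of the two sides, in electronic energy at B3LYP-D3(BJ)/def2-TZVP//B3LYP-D3(BJ)/def2-SVP in the gas phase. Next in line is a reaction energy of -56.4 kcal/mol between the separate, relaxed molecules of the two sides, in electronic energy at M06-2X/6-31G(d)//B3LYP-D3(BJ)/def2-SVP in the gas phase. The series closes with a reaction energy of -53.6 kcal/mol between the separate, relaxed molecules of the two sides, in electronic energy at ωB97X-D/def2-TZVP//B3LYP-D3(BJ)/def2-SVP in the gas phase.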